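`C[C:9](=[S:4])[O:1][c:3]1ccccc1Oc1ccccc1>>C[C:9]([S:4][c:3]1ccccc1Oc1ccccc1)=[O:1]`

`CC(=O)N(C)c1cccc[c:3]1[O:1][C:9](C)=[S:4]>>CC(=O)N(C)c1cccc[c:3]1[S:4][C:9](C)=[O:1]`

The pair shown is made of two reactions of a single class: each time, from left to right as drawn, a 1,3 shift of an aryl group from oxygen to sulfur in O-aryl thiono compounds.

Both reactions share one reacting unit: a benzene ring attached through its ring carbon C3 to a two-carbon fragment in which C9 carries a methyl group. On the left-hand side of each reaction, O1 links C3 to C9, and S4 is a terminal atom doubly bonded to C9. The right-hand side is a thioester: S4 links C3 to C9, and O1 is the terminal atom. The C3-S4 bond is new on the right-hand side, and the C3-O1 bond is gone. Within the fragment, O1-C9 rises to a double bond and C9-S4 drops to a single bond. The one group that is changed stands on the ring carbon next to C3. In the phenoxy member it is a phenoxy group, a second benzene ring tied to that ring carbon through an ether oxygen. In the acetyl(methyl)amino member it is an acetyl(methyl)amino group, a nitrogen bonded to that ring carbon and bearing one methyl group and one acetyl group. The group holds this position on both sides of each reaction, next to C3, and its own atoms take no part in the bonds that change.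

Both reaction energies are defined alike: the difference between the reactant and the product, each at its lowest located minimum, with the left-hand side subtracted; the reaction energies compared come from the single level B3LYP-D3(BJ)/def2-SVP, for the gas phase; which member has the lower, that is the more negative, reaction energy is said only for differences above 1.0 kcal/mol; structures are not part of the comparison: reactants and products are those of B3LYP-D3(BJ)/def2-SVP, and so are the harmonic frequencies; the zero-point-corrected energy of a molecule is its electronic energy together with what its harmonic vibrations hold at absolute zero. The phenoxy member's reaction energy in electronic energy amounts to -11.9 kcal/mol, the acetyl(methyl)amino member's to -10.5 kcal/mol; the phenoxy member's reaction energy is the lower of the two, by 1.4 kcal/mol. In the zero-point-corrected energy the phenoxy member shows a reaction energy of -12.6 kcal/mol, the acetyl(methyl)amino member one of -11.2 kcal/mol: the phenoxy member is lower in reaction energy by 1.4 kcal/mol. The acetyl(methyl)amino member's reaction energy less the phenoxy member's equals the energy of an exchange on paper, in which the acetyl(methyl)amino member's reaction runs forwards and the phenoxy member's backwards. As the kind of energy changes, the phenoxy member's reaction energy shifts by -0.7 kcal/mol, the acetyl(methyl)amino member's by -0.7 kcal/mol; the difference is +1.4 kcal/mol both times: unchanged to the tenth. For 160 counted pairs from 145 reactions of the class, this change of the kind of energy shifts a reaction energy by 0.6 kcal/mol and the difference within a pair by 0.1 kcal/mol, median sizes; in eight pairs out of ten the difference changes by at most 0.1 kcal/mol; for the 60 pairs that can be ranked in electronic energy, the ranking in the zero-point-corrected energy is the same in 57, reversed in none and too close to call in 3; this pair was itself counted for the class. In the case of one more pair from this class, the difference in electronic energy is kept as the estimate in the zero-point-corrected energy, with 0.1 kcal/mol either way covering eight cases out of ten; in 57 of the 60 ranked pairs the lower member stays the same; a difference changes by 0.1 kcal/mol in the median, a reaction energy on its own shifts by 0.6 kcal/mol: at least twice as much; agreement between the two settings is counted; the accuracy of the harmonic treatment is a separate matter. The rule holds exactly here: the difference is the same to the tenth at both settings; the phenoxy member stays the lower member, in electronic energy and in the zero-point-corrected energy.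

How often such an estimate holds was counted on some computed cases of the class; for further cases it may hold less often.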